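Groups first, off the drawing: `CC1(CC1)c1[c:5]c(N(C[CH:9]=[CH2:2])C(=O)n2c3ccc(Oc4cc(CNC)ncn4)cc3cc2)n[nH]1>>[c:5]12c([nH]nc1N(C[C@@H:9]2[CH2:2])C(=O)n1ccc2c1ccc(c2)Oc1ncnc(CNC)c1)C1(CC1)C`. C5 is a pyrazole ring carbon drawn with an open valence and no hydrogen. One neighbour of C5 carries the methylcyclopropyl group; the other neighbour carries the nitrogen that holds the allyl group and the carbonyl link to the indole nitrogen. The allyl methylene sits on that nitrogen, and C9 is the next carbon out, bearing one hydrogen and double-bonded to the terminal C2. In kind, the step is a closure of a five-membered ring by an aryl radical onto an allyl group.

One bond forms, C9-C5, and no bond on the drawing breaks. C2-C9 falls to a single bond, and in the product C2 is a methylene carbon with an open valence, attached to the new ring at C9.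

How far apart are C9 and C5 at the saddle point? How much has C2-C9 lengthened there, set against the two sides? How high is the barrier, and where does the energy of the product lie?

The calculation places C9-C5 at 2.29 Å in the transition state, with C2-C9 of length 1.35 Å at the transition state beside it. The allyl bond itself stands at C2-C9 at 1.32 Å at the path's reactant end and C2-C9 at 1.48 Å at the end of the path. The new ring bond comes out as C9-C5 at 1.50 Å at the end of the path.

Now the energy: gas-phase electronic energy is meant, measured from the starting minimum. The neural network potential OrbMol v2 produced both energies and geometries. For this closure the calculation finds a barrier that comes to 8.5 kcal/mol. The overall balance of the step is a reaction energy of -29.5 kcal/mol between the path's two minima. The barrier is that of one initial conformer. The potential was built to copy ωB97M-V/def2-TZVPD.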